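`C[C:2]#[N+:1][S-:3].CC(C)(C)[C:9]#[CH:4]>>CC(C)(C)[c:9]1[c:2](C)[n:1][s:3][cH:4]1`

`Brc1ccc([C:2]#[N+:1][S-:3])cc1.CC(C)(C)[C:9]#[CH:4]>>CC(C)(C)[c:9]1[c:2](-c2ccc(Br)cc2)[n:1][s:3][cH:4]1`

The two reactions drawn here belong to one class: read from left to right, each is a 1,3-dipolar cycloaddition of a nitrile sulfide to an alkyne.

The single change between the two drawings is the group on C2: the methyl member has a methyl group there, and the 4-bromophenyl member has a benzene ring joined to C2 through one ring carbon, with bromine on the ring carbon opposite that point of attachment. C2 is itself a reacting atom, one that gains a bond, so the varied group stands directly on the reacting centre. In each member the nitrile sulfide is a linear chain of three heavy atoms: C2 is triply bonded to N1, which carries a formal positive charge, and N1 is bonded to S3, which carries a formal negative charge. The partner is the same terminal alkyne in both members: C4 bears a hydrogen, and C9 bears a tert-butyl group. Two bonds form, C2-C9 and S3-C4, and no bond breaks outright. The triple bonds C2-N1 and C9-C4 both end up as ring bonds of the product. Each product is a five-membered isothiazole ring. Its atoms run S3, C4, C9, C2, N1 and back to S3, with the bond between nitrogen and sulfur carried over from the nitrile sulfide. C9 bears the tert-butyl group, C4 bears its hydrogen, and C2 bears the methyl or 4-bromophenyl group.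

The kind of energy and the level stay the same throughout: electronic energy, at B3LYP-D3(BJ)/def2-SVP; two barriers that lie 1.0 kcal/mol or less apart count as too close to call; the geometries come from the gas phase for both media; either member's barrier starts from the separated molecules.

The methyl member comes to a barrier of 12.2 kcal/mol in the gas phase, the 4-bromophenyl member to one of 12.3 kcal/mol; with 0.1 kcal/mol between the two, the barriers are too close to call.

In a conductor-like polarizable continuum model of acetonitrile one finds a barrier of 16.2 kcal/mol for the methyl member and of 15.0 kcal/mol for the 4-bromophenyl member: the two lie 1.2 kcal/mol apart, and the 4-bromophenyl member has the lower barrier.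

With the change of medium the methyl member's barrier moves by +4.0 kcal/mol and the 4-bromophenyl member's by +2.7 kcal/mol; the gap between the two, counted as the 4-bromophenyl member's barrier less the methyl member's, changes from +0.1 kcal/mol to -1.2 kcal/mol, by 1.3 kcal/mol.

Taking the counted pairs of the class together, 312 pairs of 247 reactions, 2.4 kcal/mol is the median size of a barrier's move and 0.2 kcal/mol that of a gap's; eight of ten gaps move by 0.6 kcal/mol or less; 99 of the pairs have a gap that is called in the gas phase: in the conductor-like model of acetonitrile the order is kept in 75 of these, turned round in none and too close to call in 24; this pair is one of those counted.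

Should a further pair of this class come up, the gap in the conductor-like model of acetonitrile is usually found within 0.6 kcal/mol of the gap in the gas phase; a barrier by itself moves by 2.4 kcal/mol in the median, at least twice as far as a gap (0.2 kcal/mol); the 0.6 kcal/mol comes from the spread of the gaps' moves and holds nothing of the error of the continuum model.

Here the gap moves by 1.3 kcal/mol and so lies beyond the 0.6 kcal/mol that eight of ten keep; too close to call in the gas phase, the pair's order is called in the conductor-like model of acetonitrile: the 4-bromophenyl member has the lower barrier.

How often such an estimate holds was counted on some computed cases of the class; for further cases it may hold less often.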